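Two bonds have to break in `O=[N+]([O-])[C@@H]1[C@@H](C2CC2)[C@H:6]2[C:8](=O)[O:3][C@@H:7]1[CH:9]=[CH:4]2>>O=[C:8]=[O:3].O=[N+]([O-])[C@@H]1[C@@H](C2CC2)[CH:6]=[CH:4][CH:9]=[CH:7]1`, C6-C8 and C7-O3, and no pair of atoms that starts apart has to join. The starting material is built on a six-membered carbon ring with one carbon-carbon double bond in it. An ester link runs across that ring. C8 is its carbonyl carbon, with one oxygen held by a double bond, and O3 is its single-bonded oxygen. This link ties C6 to C7, two ring carbons that each bear one hydrogen. C4 and C9 are the two carbons of the ring's double bond, with C4 joined to C6 and C9 joined to C7. The ring carbon next to C7 carries a nitro group and one hydrogen. The ring carbon next to C6 carries a cyclopropyl group and one hydrogen, and these two substituted carbons are joined to each other. C8 departs with both of its oxygens as carbon dioxide, a linear molecule in which O3-C8 rises to a double bond. The other product is a six-membered carbon ring holding two double bonds. In it C6-C4 and C9-C7 each rise to a double bond, while C4-C9 drops to a single bond. Of this reaction's class 34 reactions are computed by us and summarised on a card (the numbers of one class's reactions, counted together); each is, as drawn, a retro-Diels-Alder loss of carbon dioxide from the bicyclic adduct of a 2-pyrone and an alkene; they all start from the adduct of 2-pyrone and an (E)-1,2-disubstituted alkene. All energies here are electronic, at ωB97M-V/def2-TZVP//B3LYP-D3(BJ)/def2-SVP in the gas phase, and a barrier is measured from the minimum at the reactant end of the path. On the card the middle eight tenths of the barriers run from 38.1 kcal/mol to 40.4 kcal/mol, around a median of 39.5 kcal/mol. With each member left out in turn, the median of the others misses its barrier by 0.8 kcal/mol on the mean and comes within two kcal/mol for 94% of them. The card's estimate for this reaction, made without it, comes to 39.4 kcal/mol. The calculation on this reaction itself puts the barrier at 39.7 kcal/mol. That lies inside the span of the card's middle eight tenths. At 0.3 kcal/mol too low, the estimate's miss is smaller than the card's mean error of 0.8 kcal/mol. At the saddle point, C6-C8 spans 1.77 Å to 1.81 Å over the card's middle eight tenths, is estimated at 1.79 Å and calculated at 1.77 Å; C7-O3 spans 2.15 Å to 2.21 Å over the card's middle eight tenths, is estimated at 2.18 Å and calculated at 2.17 Å.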